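The forecaster thought of the charges before anything else on seeing the two sides of this step. The drawing to read is `C[N+:4](C)([CH2:3][CH3:8])[CH-:1]C1CCC1>>[CH2:8]=[CH2:3].C[N:4](C)[CH2:1]C1CCC1`. Anyone who has pushed arrows on paper can follow the atoms here. On the left, N4 carries a plus charge and two methyl groups. C1, the carbon next to it with the minus charge, bears the four-membered ring, and the ethyl group is joined to N4 through C3, with C8 as its methyl end. On the right stand two neutral molecules.

The step drawn here, read from left to right, is an alpha',beta elimination of a free ammonium ylide over five centres, the ylide carbon taking the beta hydrogen, giving an alkene and a tertiary amine.

Reading the drawing atom by atom, H8-C1 forms, H8-C8 breaks, C3-N4 breaks, and C8-C3 rises to a double bond. C1 ends as a methylene group between N4 and the ring. The ring and the two methyl groups on nitrogen are drawn alike on both sides.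

The forecaster reasoned that a reactant with separated charges going over to two neutral products should have a large driving force. The forecaster concluded that the transition state should sit toward the reactant side, and it pictured an early one. The forecaster judged the carbanion at C1 a powerful base, and it expected the transfer of H8 to need little advance. The forecaster argued that the plus charge on N4 should already weaken C3-N4 in the reactant. From this one would expect C3-N4 to be long but unbroken at the transition state, and the stretch in H8-C8 should stay small. The forecaster expected a barrier below that of a thermal elimination of a neutral substrate. It still expected a real cost, because the cyclic arrangement should be awkward and C3-N4 would have to stretch.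

Now for the energies. What follows is electronic energy at ωB97M-V/def2-TZVP on geometries from B3LYP-D3(BJ)/def2-SVP in the gas phase wherever nothing else is named, with each barrier counted from the minimum at the reactant end of the path. The whole step carries a reaction energy in electronic energy between the minima at the two ends of the path at ωB97M-V/def2-TZVP//B3LYP-D3(BJ)/def2-SVP in the gas phase that comes to -37.6 kcal/mol.

How high is the climb from the ylide to the top? The calculation gives a barrier of 13.8 kcal/mol in electronic energy above the minimum at the reactant end of the path at ωB97M-V/def2-TZVP//B3LYP-D3(BJ)/def2-SVP in the gas phase. The blind forecast of 24.0 kcal/mol for the barrier in electronic energy above the minimum at the reactant end of the path at ωB97M-V/def2-TZVP//B3LYP-D3(BJ)/def2-SVP in the gas phase came out 10.2 kcal/mol too high.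

How much has the carbon-nitrogen bond stretched by the time the molecule gets there? The optimised structures have C3-N4 at 1.53 Å at the reactant end of the path and C3-N4 at 1.93 Å at the transition state. The forecast of 1.95 Å for C3-N4 came out 0.02 Å too long, which counts as a hit.

And the bond that gives up the hydrogen? Here the computed geometries show H8-C8 at 1.10 Å at the reactant end of the path and H8-C8 at 1.12 Å at the transition state. The forecast of 1.32 Å for H8-C8 came out 0.20 Å too long. For the forming bond, the optimised structure has H8-C1 at 2.26 Å, and the finished bond stands at H8-C1 at 1.10 Å at the product end of the path.

What do the atoms at the two ends of the action carry? By bond order is meant the Wiberg bond order in the IAO basis, by charge the IAO charge, at B3LYP-D3(BJ)/def2-SVP. C1 goes from -0.53 e on C1 at the reactant end of the path to -0.35 e on C1 at the transition state. Over on the ethyl group, C3 goes from -0.14 e on C3 at the reactant end of the path to -0.28 e on C3 at the transition state.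

How far has each bond come at the top of the climb? The electrons give a second measure beside the lengths, with a bond order of 0.53 for C3-N4, a bond order of 0.89 for H8-C8 and a bond order of 0.07 for H8-C1. Between the two carbons of the departing ethyl group sits a bond order of 1.10 for C8-C3. C3-N4 has covered 42% of the way to its product bond order. H8-C8 has covered 7% of the way to its product bond order, and H8-C1 has covered 7% of the way to its product bond order. Along the path H8-C8 and H8-C1 change together, and along the path H8-C8 lags behind C3-N4. Along the path the bonds change in one stage, with a synchronicity of 0.36 at the transition state. The three forming and breaking bonds have made 18% of their change in bond order on average at the transition state. The blind forecast that the transition state would be early holds: this is an early transition state.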